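A: The problem as set. The reaction is `N#C[CH2:4][C:8]#[C:6][CH3:3]>>N#C[CH:4]=[C:8]=[C:6]=[CH2:3].[H][H]`: the reactant gives up H4 from C4 and H3 from C3, and these two hydrogens end as dihydrogen beside the cumulene. How high is the barrier above the reactant, and which of C4-H4 and C3-H3 has come further at the transition state? Bond orders (Wiberg, IAO basis) and IAO charges are ours, at B3LYP-D3(BJ)/def2-SVP on the geometries of the data set of Grambow, Pattanaik and Green, as is any energy named at that level. The saddle point and the energies at B97-D3/def2-mSVP are that set's own: electronic energies in the gas phase, each side as the set optimised it, the molecules of a side together as one complex. The set checked that the motion of the imaginary mode fits the bonds that change, and it reports no path followed down from the saddle point.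

B: Read the structures for me.

A: C4 bears the cyano group and H4. C3 is the methyl carbon and bears H3. Between them stand C8 and C6, joined by a triple bond in the reactant. C4-H4 breaks, C3-H3 breaks, and H3-H4 forms. The reacting atoms make a ring of six at the transition state.

B: What would one expect for the height?

A: The forecaster reasoned that the carbon chain would have to bend at C8 and C6 for the two hydrogens to meet. It reasoned that both bonds to hydrogen would have to stretch as well, so the barrier should be high.

B: And for the two breaking bonds?

A: The forecaster argued that the cyano group should weaken C4-H4 and steady whatever builds up on C4. It therefore expected C4-H4 to be the more stretched bond.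

B: Now the energies.

A: The calculation finds a barrier above the reactant that comes to 73.4 kcal/mol. On that height, the blind forecast of 100.0 kcal/mol for the barrier lies 26.6 kcal/mol over the calculated value. Beside it stands a reaction energy of 32.7 kcal/mol. For the way back there is a reverse barrier of 40.7 kcal/mol above the products' complex.

B: What are the lengths at the saddle point?

A: The optimised structure has 0.95 Å for H3-H4 and 1.55 Å for C3-H3 and 1.60 Å for C4-H4 at the transition state. For the methyl side, the forecast of 1.50 Å for C3-H3 is 0.05 Å shorter than the calculated value and counts as a hit. The forecast of 1.65 Å for C4-H4 is 0.05 Å longer than the calculated value and counts as a hit.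

B: Lengths are one thing. How far has each bond come in bond order?

A: In shares, C4-H4 has made 60% of its change in bond order, and C3-H3 has made 57% of its change in bond order. Side by side, the bond order of C3-H3 at the transition state, 0.41, and that of C4-H4, 0.37, are about the same.

B: And the new bond between the hydrogens?

A: There the computed structure shows an H3-H4 bond order of 0.52 at the transition state.

The answer: a barrier of 73.4 kcal/mol above the reactant at B97-D3/def2-mSVP; C4-H4 and C3-H3 equally far along at the transition state.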